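Study note, groups around the reacting atoms read off the drawing: `C/[CH:6]=[CH:3]/COC/[CH:2]=[CH:7]/[CH:8]=[CH2:4]>>C[C@H:6]1[CH2:4][CH:8]=[CH:7][C@H:2]2COC[C@@H:3]21`.

As drawn, from left to right, this step is an intramolecular Diels-Alder reaction.

Left side: one open-chain ether. A methyl group sits on C6, and C6 is double-bonded to C3. C3 carries a methylene group, which leads through the oxygen to a second methylene group, and that one sits on C2. This tether of three atoms joins C3 to C2. C2 is double-bonded to C7, C7 is singly bonded to C8, and C8 is double-bonded to C4, the terminal methylene end of the diene.

Right side: one bicyclic ether. The new bonds are C4-C6 and C2-C3. They close a six-membered carbon ring of C6, C4, C8, C7, C2 and C3. The tether, with C2 and C3, makes up a five-membered ring containing the oxygen, and the two rings share C2-C3. No pair of bonded atoms comes apart. C4-C8, C7-C2 and C6-C3 each drop to a single bond, and C8-C7 rises to a double bond. C6 now bears the methyl group, C4, C3 and a hydrogen; C2, C3 and C6 are drawn as stereocentres.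

The comparison is of electronic energies in the gas phase; only the level of the energy changes: the geometries are those of B3LYP-D3(BJ)/def2-SVP; by reaction energy is meant the difference between the reactant and the product, each at its lowest located minimum.

The reaction energy of this step is -32.2 kcal/mol at M06-2X/def2-TZVP, -35.5 kcal/mol at ωB97M-V/def2-TZVP: a shift of -3.3 kcal/mol.

Among the 360 steps counted for this class, the shift has a median of -3.2 kcal/mol, eight of ten from -4.0 kcal/mol to -2.5 kcal/mol; among those counted, this step lies inside that span.

For a further step of this class, the reaction energy at ωB97M-V/def2-TZVP is estimated as the one at M06-2X/def2-TZVP less 3.2 kcal/mol, allowing 0.8 kcal/mol (how far the span above reaches from its median); such a margin covers the move from one level to the other and says nothing of the error left at the second.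

For this step the rule yields -32.2 kcal/mol less 3.2 kcal/mol, that is -35.4 kcal/mol; the value computed at ωB97M-V/def2-TZVP is -35.5 kcal/mol, a gap of 0.1 kcal/mol, inside the margin.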